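The ring of atoms in which the bonds change has five members at the transition state, and its atoms come from the two molecules of `C[C:8](C)=[S+:9][O-:7].C1COC(C[C:1]#[CH:5])O1>>C[C:8]1(C)[S:9][O:7][C:1](CC2OCCO2)=[CH:5]1`. As drawn, from left to right, this step is a 1,3-dipolar cycloaddition of a sulfine (a thiocarbonyl oxide) to an alkyne.

The structures show what has to happen. C8 carries two methyl groups and is drawn doubly bonded to S9. S9 bears a formal positive charge, and O7, attached to it, a formal negative one. In the second molecule, C5 is the terminal carbon of the triple bond, with its hydrogen, while C1 carries a methylene group leading to a ring with two oxygen atoms. Two bonds form: C8-C5 and O7-C1. C8-S9 drops to a single bond, and C5-C1 is drawn triple on the left and double on the right. The drawn product holds a ring of five atoms: C8, S9, O7, C1 and C5.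

The saddle point and the minima on both sides were optimised at B3LYP-D3(BJ)/def2-SVP, and every other level discussed here is a single point on those geometries. How high is the barrier at the geometry's own level? What does each single point give? And how far from the first number does each one stand?

What follows is electronic energy at B3LYP-D3(BJ)/def2-SVP in the gas phase, with each barrier counted from the separated molecules, wherever nothing else is named. On that footing the step has a barrier of 12.2 kcal/mol above the separated molecules, in electronic energy at B3LYP-D3(BJ)/def2-SVP in the gas phase. The first single point brings a barrier of 19.9 kcal/mol above the separated molecules, in electronic energy at B3LYP/6-31G(d)//B3LYP-D3(BJ)/def2-SVP in the gas phase. The next level shares its basis set with that one and brings a barrier of 15.3 kcal/mol above the separated molecules, in electronic energy at M06-2X/6-31G(d)//B3LYP-D3(BJ)/def2-SVP in the gas phase. A change of basis set alone then leads to a barrier of 23.2 kcal/mol above the separated molecules, in electronic energy at M06-2X/def2-TZVP//B3LYP-D3(BJ)/def2-SVP in the gas phase. Two levels remain, both built on one functional. The one with the basis set of the geometry's own level yields a barrier of 17.4 kcal/mol above the separated molecules, in electronic energy at ωB97X-D/def2-SVP//B3LYP-D3(BJ)/def2-SVP in the gas phase. The other yields a barrier of 19.7 kcal/mol above the separated molecules, in electronic energy at ωB97X-D/6-311+G(d,p)//B3LYP-D3(BJ)/def2-SVP in the gas phase.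

Now the reaction energies, beginning again at the geometry's own level, where the step has a -61.6 kcal/mol reaction energy between the separate, relaxed molecules of the two sides, in electronic energy at B3LYP-D3(BJ)/def2-SVP in the gas phase. The single points come in the same order, and the first of them brings a -51.5 kcal/mol reaction energy between the separate, relaxed molecules of the two sides, in electronic energy at B3LYP/6-31G(d)//B3LYP-D3(BJ)/def2-SVP in the gas phase. The second brings a -65.8 kcal/mol reaction energy between the separate, relaxed molecules of the two sides, in electronic energy at M06-2X/6-31G(d)//B3LYP-D3(BJ)/def2-SVP in the gas phase. The third brings a -48.6 kcal/mol reaction energy between the separate, relaxed molecules of the two sides, in electronic energy at M06-2X/def2-TZVP//B3LYP-D3(BJ)/def2-SVP in the gas phase. The fourth brings a -65.9 kcal/mol reaction energy between the separate, relaxed molecules of the two sides, in electronic energy at ωB97X-D/def2-SVP//B3LYP-D3(BJ)/def2-SVP in the gas phase. The fifth brings a -57.3 kcal/mol reaction energy between the separate, relaxed molecules of the two sides, in electronic energy at ωB97X-D/6-311+G(d,p)//B3LYP-D3(BJ)/def2-SVP in the gas phase.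

That leaves the barriers set against the geometry's own level, one single point at a time. For the first, from B3LYP-D3(BJ)/def2-SVP to B3LYP/6-31G(d)//B3LYP-D3(BJ)/def2-SVP the barrier, counted from the separated molecules, rises by 7.7 kcal/mol; both barriers are in electronic energy in the gas phase. For the second, from B3LYP-D3(BJ)/def2-SVP to M06-2X/6-31G(d)//B3LYP-D3(BJ)/def2-SVP the barrier, counted from the separated molecules, rises by 3.1 kcal/mol; both barriers are in electronic energy in the gas phase. For the third, from B3LYP-D3(BJ)/def2-SVP to M06-2X/def2-TZVP//B3LYP-D3(BJ)/def2-SVP the barrier, counted from the separated molecules, rises by 11.0 kcal/mol; both barriers are in electronic energy in the gas phase. For the fourth, from B3LYP-D3(BJ)/def2-SVP to ωB97X-D/def2-SVP//B3LYP-D3(BJ)/def2-SVP the barrier, counted from the separated molecules, rises by 5.2 kcal/mol; both barriers are in electronic energy in the gas phase. For the fifth, from B3LYP-D3(BJ)/def2-SVP to ωB97X-D/6-311+G(d,p)//B3LYP-D3(BJ)/def2-SVP the barrier, counted from the separated molecules, rises by 7.5 kcal/mol; both barriers are in electronic energy in the gas phase.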